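A: Begin with what the forecaster could see. It had the allyl aryl ether `C=CCOc1ccc(N(C)C)cc1`, the dienone `C=CC[C@@H]1C=C(N(C)C)C=CC1=O`, the list of bonds that change, and the word that the transition state in question is the boat. It had no energy, no length and no bond order.

B: Then read the drawing for me.

A: With labels the reactant is `CN(C)[c:6]1cc[c:4]([O:5][CH2:11][CH:8]=[CH2:2])[cH:10][cH:1]1`. The allyl group hangs on O5 through C11. C2 is the far end of the alkene. C10 is the ring carbon next to C4, and C4 carries O5. C10-C2 forms and O5-C11 breaks.

B: And the ring of the transition state?

A: Six labelled atoms make it up: O5, C11, C8, C2, C10 and C4. The dimethylamino group stands on C6, opposite C4 in the six-membered ring as drawn.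

B: How did the forecaster get from there to a barrier?

A: The forecaster reasoned that the ring's aromatic stabilisation would be given up on the way to the dienone. It expected this to make the step dearer than an aliphatic rearrangement of the same kind. The forecaster thought that a boat would cost extra over a chair.

B: What about the amino group?

A: The forecaster argued that its donation would reach mainly C4 and C1, and that it would do little for bond formation at C10. It expected only a small effect on the barrier.

B: Geometry?

A: The forecaster pictured a somewhat dissociative saddle point. It expected the forming carbon-carbon contact to be the longer of the two distances, and it expected the stretched carbon-oxygen bond to be the shorter. The forecaster judged that making and breaking would run roughly in parallel, so that the transition state should lie midway along the path.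

B: Good. Start with the forming bond, then.

A: The optimised saddle point has C10-C2 measuring 2.32 Å at the transition state, against C10-C2 measuring 1.57 Å at the product end of the path. On that distance: the blind forecast of 2.25 Å for C10-C2 at the transition state was 0.07 Å too short, which counts as a hit.

B: Now the ether bond.

A: It starts with O5-C11 measuring 1.41 Å at the reactant end of the path, and at the saddle point the calculation finds O5-C11 measuring 2.29 Å at the transition state. The forecast of 1.95 Å for O5-C11 was 0.34 Å too short.

B: Lengths of two kinds of bond are awkward to set side by side. How far has each bond come?

A: A convention is needed here: charges are IAO charges and bond orders are Wiberg bond orders in the IAO basis, at B3LYP-D3(BJ)/def2-SVP. In those terms C10-C2 has covered 33% of the way to its product bond order at the transition state, whereas O5-C11 has covered 78% of the way to its product bond order.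

B: Which puts them in what sequence?

A: At the transition state, O5-C11 is further along than C10-C2. Making and breaking thus run less in parallel than the forecaster expected. All the same, the path has a single stage.

B: What of the bonds that only change their order?

A: The carbonyl in the making shows a C4-O5 bond order of 1.50 at the transition state, and the allyl unit shows a C11-C8 bond order of 1.56 beside a C8-C2 bond order of 1.42.

B: Does O5 take up charge as C11 departs?

A: The oxygen goes from a charge of -0.34 e on O5 at the reactant end of the path to a charge of -0.46 e on O5 at the transition state.

B: Where along the path does all this place the saddle point?

A: On average the two forming and breaking bonds stand at 55% of their change in bond order. As to its position, the blind forecast that the transition state would be central holds: the transition state is central.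

B: That leaves the energies. State how they are counted.

A: For the energies, what follows is electronic energy at ωB97M-V/def2-TZVP on geometries from B3LYP-D3(BJ)/def2-SVP in the gas phase wherever nothing else is named, with each barrier counted from the minimum at the reactant end of the path. The dienone end comes with a reaction energy of 7.3 kcal/mol in electronic energy between the minima at the two ends of the path at ωB97M-V/def2-TZVP//B3LYP-D3(BJ)/def2-SVP in the gas phase.

B: Does a surrounding medium matter to the climb?

A: With the continuum models, going from the gas phase to a conductor-like polarizable continuum model of acetonitrile at B3LYP-D3(BJ)/def2-SVP, in electronic energy, lowers the barrier, counted from the reactant at its lowest located minimum, by 2.4 kcal/mol, and going from the gas phase to a conductor-like polarizable continuum model of toluene at B3LYP-D3(BJ)/def2-SVP, in electronic energy, lowers the barrier, counted from the reactant at its lowest located minimum, by 1.3 kcal/mol.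

B: How do the functionals spread on the barrier itself?

A: Two of them give a 35.8 kcal/mol barrier in electronic energy above the minimum at the reactant end of the path at B3LYP-D3(BJ)/def2-SVP in the gas phase and a 39.9 kcal/mol barrier in electronic energy above the minimum at the reactant end of the path at PBE0-D3(BJ)/def2-SVP//B3LYP-D3(BJ)/def2-SVP in the gas phase.

B: And the value the forecast was asked for?

A: The climb from the ether to the boat comes out as a 44.0 kcal/mol barrier in electronic energy above the minimum at the reactant end of the path at ωB97M-V/def2-TZVP//B3LYP-D3(BJ)/def2-SVP in the gas phase. The blind forecast of 35.0 kcal/mol for the barrier in electronic energy above the minimum at the reactant end of the path at ωB97M-V/def2-TZVP//B3LYP-D3(BJ)/def2-SVP in the gas phase was 9.0 kcal/mol too low.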